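A: The step as drawn is `Cc1c(-c2sc3c(CC[N:4](C3)C[C@@H](O)C)n2)cccc1-c1ccccc1.[Br:7][CH2:9]C=C>>C=C[CH2:9][N@@+:4]1(C[C@H](C)O)CCc2nc(-c3cccc(-c4ccccc4)c3C)sc2C1.[Br-:7]`. In the substrate N4 is a ring nitrogen with three carbons on it: two ring methylene groups and the methylene of a side chain that carries a hydroxyl group on its next carbon. In the allyl bromide C9 carries Br7 and a vinyl group.

B: Which bonds change?

A: N4-C9 forms and C9-Br7 breaks. The product has a positive formal charge on N4, beside a bromide ion.

B: What kind of step is that?

A: The change drawn is a substitution of halide by a tertiary amine.

B: What would one expect from the structures alone?

A: The forecaster reasoned that the lone pair of N4 would attack C9 from the back, with bromide leaving on the opposite side. It reasoned that two neutral molecules giving a cation and an anion should make a late transition state.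

B: And the barrier?

A: The forecaster thought the vinyl group on C9 should lower it, and it thought bromide should help as a good leaving group. It expected the hydroxyl arm to turn toward the departing bromide and stabilise its charge. The forecaster assumed that joining two molecules into one ordered structure would add a cost in free energy.

B: And the geometry?

A: The forecaster expected C9-Br7 to be clearly stretched. N4-C9 should be longer than in the finished ammonium ion.

B: Now the saddle point itself. How long are the two bonds?

A: The optimised transition state has lengths of 2.00 Å for N4-C9 and 2.57 Å for C9-Br7 at the saddle point. The reactant side has C9-Br7 of length 1.97 Å at the path's start, and the product side has N4-C9 of length 1.52 Å in the path's last minimum.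

B: What became of the forecast for those lengths?

A: On N4-C9, the blind forecast of 2.08 Å for N4-C9 at the saddle turned out 0.08 Å too long. The forecast of 2.50 Å for C9-Br7 was 0.07 Å too short.

B: Lengths aside, what do the two bonds look like?

A: GFN2-xTB supplied the Wiberg bond orders and the charges. The transition state carries a bond order of 0.34 for N4-C9 in the transition structure and a bond order of 0.45 for C9-Br7.

B: What is the barrier?

A: Barriers start from the separate molecules, as gas-phase free energy (Grimme's treatment of low modes, 298 K, 1 atm), where nothing else is named. Energies and coordinates were taken from OrbMol v2 (a neural network potential). The step comes out with a barrier of 39.5 kcal/mol. The blind guess of 20.0 kcal/mol for the barrier proved 19.5 kcal/mol too low. The path began from one initial conformer. The potential stands in for ωB97M-V/def2-TZVPD.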